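Note to self, reacting atoms as drawn in `[F:9][C:8][F:6].CN(C)C(=O)C(C)(C)[C:7]#[CH:5]>>CN(C)C(=O)C(C)(C)[C:7]1=[CH:5][C@:8]1([F:9])[F:6]`: C8 carries F9 and F6 and has no other neighbour, C5 is the alkyne end with its one hydrogen, and C7 is the inner alkyne carbon, bonded to a carbon that bears two methyl groups and the dimethylamide carbonyl.

The step drawn here, read from left to right, is an addition of a singlet carbene to an alkyne (a cyclopropene forms).

The left side holds two separate molecules: difluorocarbene, one carbon with its two fluorines, and a terminal alkyne whose chain ends in the dimethylamide group. The right side holds one molecule, a cyclopropene, built on a ring of three carbons. Two bonds form, C8-C5 and C8-C7, both drawn single, and these close the ring. C5-C7 is triple on the left and double on the right, inside the ring. No bond is drawn as broken. On the right, C8 is the saturated ring carbon with both fluorines, C5 is the alkene carbon with the hydrogen, and C7 is the alkene carbon with the amide chain.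

The geometries come from B3LYP-D3(BJ)/def2-SVP and stay the same at both levels; each reaction energy is taken between the separate, relaxed molecules of the two sides; electronic energies in the gas phase are used throughout.

At B3LYP-D3(BJ)/def2-SVP this step's reaction energy is -58.2 kcal/mol; at B3LYP-D3(BJ)/def2-TZVP it is -49.8 kcal/mol; that is a shift of +8.4 kcal/mol.

Within the class, over 239 counted steps, the median shift is +8.1 kcal/mol, with eight of ten between +6.8 kcal/mol and +9.2 kcal/mol; this step, one of those counted, lies inside that span.

For a further step of this class, the reaction energy at B3LYP-D3(BJ)/def2-TZVP is estimated as the one at B3LYP-D3(BJ)/def2-SVP plus 8.1 kcal/mol, usually to within 1.3 kcal/mol, that span's farthest reach from its median; that margin is on the change of level alone.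

Applied to this step, the rule turns -58.2 kcal/mol into -50.1 kcal/mol (plus 8.1 kcal/mol); the calculation at B3LYP-D3(BJ)/def2-TZVP has -49.8 kcal/mol; the difference, 0.3 kcal/mol, is inside the margin.

How often such an estimate holds was counted on some computed cases of the class; for further cases it may hold less often.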